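Look at the two drawn molecules before anything else. Partner A is `[O-:4][N+:5]#[C:7]Br`, which bears O4, N5 and C7, and partner B is `O=C1[CH:9]=[CH:6]C(=O)C(Br)=C1`, which bears C6 and C9. In partner A the carbon C7 carries a bromine and is triply bonded to N5, which bears the formal positive charge, while O4 at the other end bears the negative one. In partner B the atoms C6 and C9 share a double bond, each carries only a hydrogen, and each is attached to one of the two ring carbonyl groups. The other double bond of that six-membered ring holds the second bromine.

What has to happen? C7-C6 forms and O4-C9 forms, so a new ring is fused onto partner B. C6-C9 drops to a single bond, and N5-C7 drops to a double bond.

What would you anticipate from the structures alone? The forecaster reasoned that both carbonyl groups would pull density out of the reacting double bond. It reasoned that the filled orbital of the dipole would interact with the empty orbital of the quinone. The forecaster judged the carbon-carbon contact to be the stronger and more covalent one, so it expected the carbon end to reach the alkene while the oxygen end trailed. The carbon-carbon distance should therefore be the shorter of the two at the saddle point. For the climb, the forecaster argued that such a double bond would react readily, and that hydrogens alone on the reacting carbons should leave nothing in the way.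

Now the geometry. The reacting atoms form a ring of five atoms, and the optimised saddle point has 2.22 Å for C7-C6 and 2.29 Å for O4-C9 at the transition state. On the carbon-carbon contact, the forecast of 2.15 Å for C7-C6 came out 0.07 Å too short, which counts as a hit. The forecast of 2.35 Å for O4-C9 came out 0.06 Å too long, which counts as a hit.

How far has each bond come? A word on definitions: the charges are IAO charges and the bond orders are of Wiberg's kind, in the IAO basis, at B3LYP-D3(BJ)/def2-SVP. By that count C7-C6 has covered 29% of the way to its product bond order at the transition state, and O4-C9 has covered 24% of the way to its product bond order. As to which of the two has the edge, the blind forecast that C7-C6 would be further along than O4-C9 at the transition state stays open: the calculation does not settle it. Where does that place the saddle point along the path? The saddle point is early.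

Which partner pays for reaching this shape? Here you need energies, and the convention is this: what follows is electronic energy at ωB97M-V/def2-TZVP on geometries from B3LYP-D3(BJ)/def2-SVP in the gas phase wherever nothing else is named, with each barrier counted from the complex of the two partners. In the calculation the electronic distortion energy of partner A at B3LYP-D3(BJ)/def2-SVP in the gas phase, 15.4 kcal/mol, is larger than that of partner B, 3.9 kcal/mol.

How high is the climb? The calculation finds a 13.7 kcal/mol barrier in electronic energy above the complex of the two partners at ωB97M-V/def2-TZVP//B3LYP-D3(BJ)/def2-SVP in the gas phase. For the height, then: the blind forecast of 12.0 kcal/mol for the barrier in electronic energy above the complex of the two partners at ωB97M-V/def2-TZVP//B3LYP-D3(BJ)/def2-SVP in the gas phase came out 1.7 kcal/mol too low, which counts as a hit. And where do you end up? The step closes with a -40.4 kcal/mol reaction energy in electronic energy between the minima at the two ends of the path at ωB97M-V/def2-TZVP//B3LYP-D3(BJ)/def2-SVP in the gas phase.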